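Which way round does the bromine-bearing nitrile oxide add to this ring alkene, and what barrier does each orientation have?

Start with what stands on each reacting atom in the drawings. The nitrile oxide is `Br[C:6]#[N+:2][O-:3]`. C6 carries the bromine and is joined to N2, and N2 is joined to O3, so the two ends of the three-atom chain are C6 and O3. The partner is `COC(=O)[C:8]1=[CH:1]CCC1=O`, a five-membered ring with a double bond between C8 and C1. C8 carries the methoxycarbonyl group and is also bonded to the ring ketone carbon. C1 carries one hydrogen, and its other ring neighbour is a methylene group. So one end of the double bond has two carbonyl groups beside it, and the other end has none.

Now the fork. Each end of the chain must meet one end of the double bond, and there are two ways to pair them. In the methoxycarbonyl-bearing carbon at carbon path, C6-C8 forms and O3-C1 forms, giving `COC(=O)[C@@:8]12C(=O)CC[C@@H:1]1[O:3][N:2]=[C:6]2Br`. In the methoxycarbonyl-bearing carbon at oxygen path, C6-C1 forms and O3-C8 forms, giving `COC(=O)[C@:8]12[O:3][N:2]=[C:6](Br)[C@H:1]1CCC2=O`. On either path two bonds form, C8-C1 drops to a single bond and C6-N2 drops to a double bond.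

Here is what one would expect from the structures alone. The forecaster reasoned that both carbonyl groups on C8 would pull electron density away from C1, and that C1 would be the electrophilic end. It reasoned that the carbon end of the dipole would bond first and most strongly at that position, which would pair C6 with C1. The forecaster thought that C6 arriving at C8 would force the bromine and the ester against each other, while the small oxygen should approach C8 in comfort. The forecaster expected that the methoxycarbonyl-bearing carbon at oxygen path would have the lower barrier, and it guessed a size for the gap.

What follows is electronic energy at ωB97M-V/def2-TZVP on geometries from B3LYP-D3(BJ)/def2-SVP in the gas phase wherever nothing else is named, with each barrier counted from the separated molecules. The blind forecast that the methoxycarbonyl-bearing carbon at oxygen path would have the lower barrier does not hold: the barrier in electronic energy above the separated molecules at ωB97M-V/def2-TZVP//B3LYP-D3(BJ)/def2-SVP in the gas phase on the methoxycarbonyl-bearing carbon at carbon path, 7.0 kcal/mol, is lower than that on the methoxycarbonyl-bearing carbon at oxygen path, 9.0 kcal/mol. On the distance between the two paths, the blind forecast of 3.0 kcal/mol for the gap by which the methoxycarbonyl-bearing carbon at oxygen path would lie below the other, both barriers taken in electronic energy above the separated molecules at ωB97M-V/def2-TZVP//B3LYP-D3(BJ)/def2-SVP in the gas phase, came out 5.0 kcal/mol too large. From the calculation's figures, the methoxycarbonyl-bearing carbon at carbon path is favoured over the methoxycarbonyl-bearing carbon at oxygen path, of the paths computed, and the barrier in electronic energy above the separated molecules at ωB97M-V/def2-TZVP//B3LYP-D3(BJ)/def2-SVP in the gas phase of the methoxycarbonyl-bearing carbon at oxygen path lies 2.0 kcal/mol above that of the methoxycarbonyl-bearing carbon at carbon path.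

What do the two transition states look like? In each, the reacting atoms form a ring of five atoms, and a carbonyl group conjugated with the reacting double bond is s-cis to that bond. By bond order is meant the Wiberg bond order in the IAO basis, by charge the IAO charge, at B3LYP-D3(BJ)/def2-SVP. The transition state is early in both paths. The new bonds come next: C6-C8 stands at 23% of its change in bond order at the transition state of the methoxycarbonyl-bearing carbon at carbon path, and O3-C1 stands at 29% of its change in bond order. For its rival, C6-C1 stands at 31% of its change in bond order at the transition state of the methoxycarbonyl-bearing carbon at oxygen path, and O3-C8 stands at 17% of its change in bond order.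

Now go to the charges, beginning with the two ends of the chain. The charge on O3 at the transition state of the methoxycarbonyl-bearing carbon at carbon path, -0.30 e, is more negative than that at the transition state of the methoxycarbonyl-bearing carbon at oxygen path, -0.27 e. Meanwhile, the charge on C6 at the transition state of the methoxycarbonyl-bearing carbon at carbon path, -0.10 e, and that at the transition state of the methoxycarbonyl-bearing carbon at oxygen path, -0.11 e, are about the same. On the two ring carbons, the path that joins C8 to C6 shows -0.14 e on C8 at the transition state of the methoxycarbonyl-bearing carbon at carbon path and -0.02 e on C1. The path that joins C8 to O3 shows -0.09 e on C8 at the transition state of the methoxycarbonyl-bearing carbon at oxygen path and -0.09 e on C1.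

And the products? The calculation gives a reaction energy of -51.8 kcal/mol in electronic energy between the separate, relaxed molecules of the two sides at ωB97M-V/def2-TZVP//B3LYP-D3(BJ)/def2-SVP in the gas phase on the methoxycarbonyl-bearing carbon at carbon path. Its rival comes to a reaction energy of -50.8 kcal/mol in electronic energy between the separate, relaxed molecules of the two sides at ωB97M-V/def2-TZVP//B3LYP-D3(BJ)/def2-SVP in the gas phase on the methoxycarbonyl-bearing carbon at oxygen path.

Finally, set another pair of barriers beside these: the barrier in electronic energy above the separated molecules at B3LYP-D3(BJ)/def2-SVP in the gas phase on the methoxycarbonyl-bearing carbon at carbon path, 2.2 kcal/mol, is lower than that on the methoxycarbonyl-bearing carbon at oxygen path, 3.3 kcal/mol.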